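`CC(C)(C)/[CH:6]=[CH:5]/[CH2:9][N+:8](C)(C)[O-:4]>>CC(C)(C)[C@H:6]([CH:5]=[CH2:9])[O:4][N:8](C)C`

`C[N+:8](C)([O-:4])[CH2:9]/[CH:5]=[CH:6]/c1ccncc1>>C[N:8](C)[O:4][C@H:6](c1ccncc1)[CH:5]=[CH2:9]`

As drawn, from left to right, either reaction is a [2,3]-Meisenheimer rearrangement of an allylic amine oxide.

The tert-butyl member and the 4-pyridyl member share the same reacting chain. N8 carries two methyl groups and a formal positive charge. It is bonded to O4, which bears the formal negative charge, and to the methylene carbon C9. C9 is joined to C5, and C5 is double-bonded to C6. In both reactions a new C6-O4 bond forms and the C9-N8 bond breaks. In the same step, C5-C9 rises to a double bond and C6-C5 drops to a single bond. The nitrogen-oxygen bond stays in place.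

The one group that is changed is the group on C6, an atom that gains a bond. In the tert-butyl member this group is a carbon carrying three methyl groups. In the 4-pyridyl member it is a six-membered ring with one nitrogen, joined through the carbon across the ring from that nitrogen.

Each product is a neutral hydroxylamine ether. N8 keeps its two methyl groups and is bonded to O4, and O4 is bonded to C6. C6 carries a hydrogen, the changed group and a terminal vinyl group made up of C5 and C9.

The barriers are told at B3LYP-D3(BJ)/def2-SVP, in the gas phase, all of them; two barriers that lie 1.0 kcal/mol or less apart count as too close to call; no structure is optimised anew for the other kind of energy: geometries and harmonic frequencies are those of B3LYP-D3(BJ)/def2-SVP; the zero of both barriers is the reactant at its lowest located minimum; 298.15 K and 1 atm, ideal gas, are the conditions of the free energies.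

The tert-butyl member comes to a barrier of 9.6 kcal/mol in electronic energy, the 4-pyridyl member to one of 9.0 kcal/mol: the two lie 0.6 kcal/mol apart, too close to call.

The barriers in free energy are 9.1 kcal/mol for the tert-butyl member and 7.4 kcal/mol for the 4-pyridyl member: the 4-pyridyl member has the lower one, by 1.7 kcal/mol.

The tert-butyl member's barrier moves by -0.5 kcal/mol from electronic energy to free energy, the 4-pyridyl member's by -1.6 kcal/mol; taken as the 4-pyridyl member's barrier less the tert-butyl member's, the gap is -0.6 kcal/mol in electronic energy and -1.7 kcal/mol in free energy, a move of 1.1 kcal/mol.

For the 40 pairs counted in this class, which 31 reactions make up, the median size of a barrier's move is 1.6 kcal/mol, that of a gap's move 0.5 kcal/mol; 1.1 kcal/mol or less holds for eight of ten gaps; 19 of the pairs have a gap that is called in electronic energy: in free energy the order is kept in 14 of these, turned round in none and too close to call in 5; the count holds this pair too.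

When a further pair of the class is taken up, the gap in free energy is estimated as the gap in electronic energy, plus or minus 1.1 kcal/mol in eight cases of ten; against a gap's 0.5 kcal/mol, a barrier's own median move is 1.6 kcal/mol: twice as much or more; the 1.1 kcal/mol comes from the spread of the gaps' moves and holds nothing of the error of the harmonic treatment.

Here the gap moves by 1.1 kcal/mol and so lies within the 1.1 kcal/mol that eight of ten keep; the order of the two is too close to call in electronic energy and called in free energy, with the 4-pyridyl member the lower.

How often such an estimate holds was counted on some computed cases of the class; for further cases it may hold less often.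

The electronic barriers are better taken from ωB97M-V/def2-TZVP, which on the same geometries gives 20.6 kcal/mol for the tert-butyl member and 20.3 kcal/mol for the 4-pyridyl member.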